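`CO[C:5](=[CH2:4])[O:3][CH2:6][C:7](c1ccoc1)=[CH2:9]`

A: One bond has to be made, C4-C9, and one has to be broken, O3-C6. The reactant is `CO[C:5](=[CH2:4])[O:3][CH2:6][C:7](c1ccoc1)=[CH2:9]` and the product is `CO[C:5]([CH2:4][CH2:9][C:7](c1ccoc1)=[CH2:6])=[O:3]`.

B: Let me read the chain. C4 is a methylene end, doubly bonded to C5. C5 carries a methoxy group and O3. O3 is bonded to C6, C6 to C7, and C7 is doubly bonded to the methylene end C9. C7 also bears the furyl ring.

A: Yes. In the drawn structures C4-C5 drops to a single bond, and C5-O3 rises to a double bond, which gives the ester group of the product. On the other side C7-C9 drops to a single bond, and C6-C7 rises to a double bond.

B: So six atoms take part, and the furyl ring and the methoxy group stay as they are. What shape do the reacting atoms take at the saddle point?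

A: In the optimised transition state they form a ring of six atoms, in the boat shape.

B: Then my questions. How high is the top of the path? Where on the path does it lie? And how far has each of the two bonds come there?

A: Two conventions, then we walk. On the energies, what follows is electronic energy at B3LYP-D3(BJ)/def2-SVP in the gas phase wherever nothing else is named, with each barrier counted from the minimum at the reactant end of the path. On the bonds, bond orders are Wiberg bond orders in the IAO basis and charges are IAO charges.

B: Start at the reactant end of the stretch. What is the distance between the two methylene carbons there, and what is the state of the carbon-oxygen bond?

A: In the calculation, 1% into the stretch of the path in which the bonds change, the electronic energy at B3LYP-D3(BJ)/def2-SVP in the gas phase stands at 10.9 kcal/mol above the minimum at the reactant end of the path; C4-C9 is 2.84 Å long (bond order 0.03), O3-C6 is 1.48 Å long (0.87).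

B: Next I want the top itself. Where is it?

A: The computed path says that the transition state lies at 37% of the stretch of the path in which the bonds change. By the same measure, judged by how far the bond changes have come, the transition state is early.

B: And the two bonds at that place?

A: There O3-C6 is further along than C4-C9 at the transition state. Each bond also has its own mark on the path: O3-C6 is half changed at 38% of the stretch of the path in which the bonds change, and C4-C9 is half changed at 54% of that stretch.

B: Is there any stop between the two ends?

A: On that, the path has a single stage.

B: Then show me a point beyond the top. I want to look at the same two distances and their bond orders again.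

A: On the product side, 51% into the stretch of the path in which the bonds change, the electronic energy at B3LYP-D3(BJ)/def2-SVP in the gas phase stands at 18.1 kcal/mol above the minimum at the reactant end of the path; C4-C9 is 2.35 Å long (bond order 0.46), O3-C6 is 2.01 Å long (0.29).

B: That leaves the height. What does the climb cost?

A: The path's own top corresponds to a barrier of 21.2 kcal/mol in electronic energy above the minimum at the reactant end of the path at B3LYP-D3(BJ)/def2-SVP in the gas phase.

B: And with the second functional on the same geometries?

A: That single-point evaluation yields a barrier of 26.2 kcal/mol in electronic energy above the minimum at the reactant end of the path at ωB97M-V/def2-TZVP//B3LYP-D3(BJ)/def2-SVP in the gas phase.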